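In `C[Se@:3](=[O:9])[C:8](C)(CC(F)F)[CH3:5]>>C[Se:3][OH:9].C[C:8](CC(F)F)=[CH2:5]`, Se3 carries a methyl group and the oxygen O9, and it sits on C8. C8 has no hydrogen of its own: it bears a methyl group, a chain ending in a difluoromethyl group, and the methyl carbon C5, which holds H5. The product side shows `C[Se:3][OH:9]` and `[CH2:5]=[C:8](C)CC(F)F`. The H5-C5 bond breaks, H5-O9 forms and C8-Se3 breaks, while C5-C8 rises to a double bond and Se3-O9 drops to a single bond, so one molecule becomes two.

As drawn, from left to right, this step is a selenoxide syn elimination.

From these structures one would expect the oxygen on selenium to act as a good internal base, given its polarised bond to selenium. The forecaster reasoned that a tertiary carbon should give up selenium readily, which would lower the barrier. The forecaster judged that the difluoromethyl group would exert only a mild pull. The forecaster mistakenly reasoned that the loss of the weak carbon-selenium bond would be offset by the lost selenoxide bond character, when in fact both losses cost energy. It expected the step to run downhill in electronic energy.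

How high is the barrier, then, and in which kind of energy is it quoted? Here the level is ωB97M-V/def2-TZVP//B3LYP-D3(BJ)/def2-SVP in the gas phase, energies are told in electronic energy and a barrier is measured from the reactant at its lowest located minimum, save where something else is named. The calculation gives a barrier of 24.9 kcal/mol at ωB97M-V/def2-TZVP//B3LYP-D3(BJ)/def2-SVP in the gas phase, in electronic energy, above the reactant at its lowest located minimum. The blind forecast of 22.0 kcal/mol for the barrier in electronic energy above the reactant at its lowest located minimum at ωB97M-V/def2-TZVP//B3LYP-D3(BJ)/def2-SVP in the gas phase came out 2.9 kcal/mol too low.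

The kind of energy can now be varied at this one saddle point, beginning from the bare electronic value. Zero-point energy is the vibrational energy that a molecule keeps even in its lowest vibrational state. Going from electronic energy to electronic energy with zero-point energy at B3LYP-D3(BJ)/def2-SVP in the gas phase lowers the barrier, counted from the reactant at its lowest located minimum, by 3.2 kcal/mol. With that term included, the saddle point stands at a barrier of 21.7 kcal/mol at ωB97M-V/def2-TZVP//B3LYP-D3(BJ)/def2-SVP in the gas phase, in electronic energy with zero-point energy, above the reactant at its lowest located minimum. Enthalpy comes next, at a barrier of 21.5 kcal/mol at ωB97M-V/def2-TZVP//B3LYP-D3(BJ)/def2-SVP in the gas phase, in enthalpy, above the reactant at its lowest located minimum. The harmonic free energy shows a barrier of 21.2 kcal/mol at ωB97M-V/def2-TZVP//B3LYP-D3(BJ)/def2-SVP in the gas phase, in free energy (harmonic, 1 atm), above the reactant at its lowest located minimum. Low modes after Grimme give a barrier of 21.5 kcal/mol at ωB97M-V/def2-TZVP//B3LYP-D3(BJ)/def2-SVP in the gas phase, in free energy (low modes after Grimme, 1 atm), above the reactant at its lowest located minimum. In the other standard state the two free energies stand at a barrier of 21.2 kcal/mol at ωB97M-V/def2-TZVP//B3LYP-D3(BJ)/def2-SVP in the gas phase, in free energy (harmonic, 1 M), above the reactant at its lowest located minimum and a barrier of 21.5 kcal/mol at ωB97M-V/def2-TZVP//B3LYP-D3(BJ)/def2-SVP in the gas phase, in free energy (low modes after Grimme, 1 M), above the reactant at its lowest located minimum.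

The count can also start at the minimum at the reactant end of the path, and from there the calculation places a barrier of 24.5 kcal/mol at ωB97M-V/def2-TZVP//B3LYP-D3(BJ)/def2-SVP in the gas phase, in electronic energy, above the minimum at the reactant end of the path.

The last question is where the step leads. The path closes with a -4.9 kcal/mol reaction energy at ωB97M-V/def2-TZVP//B3LYP-D3(BJ)/def2-SVP in the gas phase, in electronic energy, between the minima at the two ends of the path. The step also shows a -6.9 kcal/mol reaction energy at B3LYP-D3(BJ)/def2-SVP in the gas phase, in electronic energy, between the minima at the two ends of the path. The calculation adds a 1.3 kcal/mol reaction energy at ωB97M-V/def2-TZVP//B3LYP-D3(BJ)/def2-SVP in the gas phase, in electronic energy, between the separate, relaxed molecules of the two sides. The blind forecast of -6.0 kcal/mol for the reaction energy in electronic energy between the separate, relaxed molecules of the two sides at ωB97M-V/def2-TZVP//B3LYP-D3(BJ)/def2-SVP in the gas phase came out 7.3 kcal/mol too low.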